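I start with the drawing: `O=C1CC[N+:7](=[CH2:2])[N-:1]1.CC(C)[C:6]#[CH:3]>>CC(C)[C:6]1=[CH:3][CH2:2][N:7]2CCC(=O)[N:1]21`. C2 is a bare methylene end on the positively charged N7. N1 carries the negative charge and is bonded to the ring carbonyl carbon. C3 is the alkyne carbon with one hydrogen. C6 is the alkyne carbon with the isopropyl group. Two bonds form, C2-C3 and N1-C6. C2-N7 drops to a single bond. C3-C6 ends as the double bond of the new ring. The product holds two five-membered rings.

The step drawn here, read from left to right, is a 1,3-dipolar cycloaddition of an azomethine imine to an alkyne.

Now I retell the blind forecast. The forecaster reasoned that the isopropyl group would give the dipole little help. It thought the ring carbonyl would slightly temper the dipole. It expected a barrier typical of a stabilized cyclic dipole meeting an unactivated alkyne. The forecaster argued that the new bonds would outweigh the delocalization lost from the dipole. It expected a strongly negative reaction energy.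

I fix my terms now. Unless something else is named, barriers are counted from the separated molecules and given in electronic energy, in the gas phase, at ωB97M-V/def2-TZVP//B3LYP-D3(BJ)/def2-SVP.

I begin with the bare saddle point. The calculation finds a barrier that comes to 7.8 kcal/mol above the separated molecules, in electronic energy at ωB97M-V/def2-TZVP//B3LYP-D3(BJ)/def2-SVP in the gas phase. The blind forecast of 17.0 kcal/mol for the barrier in electronic energy above the separated molecules at ωB97M-V/def2-TZVP//B3LYP-D3(BJ)/def2-SVP in the gas phase turned out 9.2 kcal/mol too high.

Next I take the zero-point term. That brings me to a barrier that comes to 8.9 kcal/mol above the separated molecules, in electronic energy with zero-point energy at ωB97M-V/def2-TZVP//B3LYP-D3(BJ)/def2-SVP in the gas phase.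

The enthalpy of activation is the difference in enthalpy between the saddle point and the separated molecules, the heat that must go in at constant pressure. Here I have a barrier that comes to 8.4 kcal/mol above the separated molecules, in enthalpy at ωB97M-V/def2-TZVP//B3LYP-D3(BJ)/def2-SVP in the gas phase.

Now free energy. I get a barrier that comes to 22.1 kcal/mol above the separated molecules, in free energy (harmonic, 1 atm) at ωB97M-V/def2-TZVP//B3LYP-D3(BJ)/def2-SVP in the gas phase. The barrier, counted from the separated molecules, rises by 14.3 kcal/mol when free energy (harmonic, 1 atm) takes the place of electronic energy at B3LYP-D3(BJ)/def2-SVP in the gas phase.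

I change the treatment of the low modes. That gives a barrier that comes to 22.4 kcal/mol above the separated molecules, in free energy (low modes after Grimme, 1 atm) at ωB97M-V/def2-TZVP//B3LYP-D3(BJ)/def2-SVP in the gas phase.

I change the standard state too. The harmonic treatment then gives a barrier that comes to 20.2 kcal/mol above the separated molecules, in free energy (harmonic, 1 M) at ωB97M-V/def2-TZVP//B3LYP-D3(BJ)/def2-SVP in the gas phase. The Grimme treatment gives a barrier that comes to 20.5 kcal/mol above the separated molecules, in free energy (low modes after Grimme, 1 M) at ωB97M-V/def2-TZVP//B3LYP-D3(BJ)/def2-SVP in the gas phase.

I turn to where the step leads. The path has a reaction energy of -53.3 kcal/mol between the minima at the two ends of the path, in electronic energy at ωB97M-V/def2-TZVP//B3LYP-D3(BJ)/def2-SVP in the gas phase. It also has a reaction energy of -53.7 kcal/mol between the minima at the two ends of the path, in electronic energy at B3LYP-D3(BJ)/def2-SVP in the gas phase. The step shows a reaction energy of -60.8 kcal/mol between the separate, relaxed molecules of the two sides, in electronic energy at ωB97M-V/def2-TZVP//B3LYP-D3(BJ)/def2-SVP in the gas phase. The blind forecast of -48.0 kcal/mol for the reaction energy in electronic energy between the separate, relaxed molecules of the two sides at ωB97M-V/def2-TZVP//B3LYP-D3(BJ)/def2-SVP in the gas phase turned out 12.8 kcal/mol too high.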